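Trust nothing that the drawing cannot show, and begin with the drawing. In `C/[N:3]=[CH:5]\C` a double bond joins N3 to C5; N3 carries a methyl group, and C5 carries a methyl group and one hydrogen. In `C[CH2:8][NH:1]O` N1 carries a hydroxy group, one hydrogen and an ethyl group, and the methylene carbon of that ethyl group, C8, is the atom bonded to N1.

The reaction as drawn is `C/[N:3]=[CH:5]\C.C[CH2:8][NH:1]O>>C[N:3]([CH:5](C)[NH:1]O)[CH2:8]C`. Reading the two sides against each other, N1-C5 forms, C8-N3 forms, C8-N1 breaks, and C5-N3 drops to a single bond. The ethyl group stands on N3 in the product, and N1, with its hydroxy group and its hydrogen, stands on C5. N3 there carries three carbon substituents: the methyl group, C8 and C5. In the calculation, the reacting atoms N1, C5, N3 and C8 form a ring of four atoms at the transition state.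

Distances and energies lie beyond the drawing, and they call for a convention. From here on, energies are given in electronic energy at B3LYP-D3(BJ)/def2-SVP in the gas phase, unless something else is named, and a barrier is counted from the complex of the two partners. Further, the bond orders are of Wiberg's kind, in the IAO basis and the charges are IAO charges.

Now to N1-C5, C8-N3 and C8-N1 on the path itself. How long is each of them at a point on the climb, and what bond order does it carry? In the calculation, 25% into the stretch of the path in which the bonds change, the electronic energy at B3LYP-D3(BJ)/def2-SVP in the gas phase stands at 38.0 kcal/mol above the complex of the two partners; N1-C5 is 1.78 Å long (bond order 0.45), C8-N3 is 2.72 Å long (0.02), C8-N1 is 1.52 Å long (0.94).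

Where, then, does the transition state lie? The transition state lies at 64% of the stretch of the path in which the bonds change. And how high does that saddle point stand? The calculation gives a barrier of 70.9 kcal/mol in electronic energy above the complex of the two partners at B3LYP-D3(BJ)/def2-SVP in the gas phase. Beside it stands a barrier of 76.4 kcal/mol in electronic energy above the complex of the two partners at ωB97M-V/def2-TZVP//B3LYP-D3(BJ)/def2-SVP in the gas phase.

How far have the bond changes come at that saddle point? Judged by how far the bond changes have come at the transition state, 64% on average (under 40% early, over 60% late), the transition state is late; the per cent of the stretch says where it lies on the way, which is another measure. Do the bonds change together or one after the other? Along the path C8-N3 lags behind N1-C5, and along the path C8-N1 lags behind N1-C5. The path has a single stage.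

That leaves C8, which is bonded to N1 as drawn and to N3 in the product. What has become of its two bonds past the transition state? As computed, 99% into the stretch of the path in which the bonds change, the electronic energy at B3LYP-D3(BJ)/def2-SVP in the gas phase stands at 39.7 kcal/mol above the complex of the two partners; N1-C5 is 1.46 Å long (bond order 0.98), C8-N3 is 1.83 Å long (0.87), C8-N1 is 2.41 Å long (0.04). At 99% of that stretch the path is not yet at its end: the energy there lies 52.9 kcal/mol above the minimum at the product end of the path. For the two ends, the calculation yields a -13.2 kcal/mol reaction energy in electronic energy between the minima at the two ends of the path at B3LYP-D3(BJ)/def2-SVP in the gas phase.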